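The bonds to be made and broken in `CC(=O)[CH:4]=[N+:2]=[N-:8].C[C:5](C1CC1)=[CH2:9]>>CC(=O)[C@@H:4]1[N:2]=[N:8][CH2:9][C@@:5]1(C)C1CC1` can be read from the labels. C4-C5 and N8-C9 are new bonds, and they form in the same step. No bond breaks outright: C4-N2 and C5-C9 are drawn double in the reactants, and each drops to a single bond.

In the diazo ketone `CC(=O)[CH:4]=[N+:2]=[N-:8]`, C4 carries one hydrogen and the acetyl group and is double-bonded to N2, the central nitrogen, which bears the formal plus charge. N8 is the terminal nitrogen and bears the formal minus charge. In the alkene `[CH2:9]=[C:5](C)C1CC1`, C9 is the methylene end and C5 is the substituted end, carrying a methyl group and a cyclopropyl group. Which end of the diazo unit meets which end of the alkene? The labels answer that: the carbon C4 meets the substituted C5, and the terminal N8 meets the methylene C9.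

Three double bonds are drawn among these atoms in the reactants and one in the product, between N2 and N8, a pair drawn double on both sides. The product `CC(=O)[C@@H:4]1[N:2]=[N:8][CH2:9][C@@:5]1(C)C1CC1` is a five-membered ring of C4, N2, N8, C9 and C5, and it carries no formal charge. C4 keeps its hydrogen and acetyl group, C5 keeps its methyl and cyclopropyl groups, and both are stereocentres as drawn. C9 is now a methylene group between N8 and C5. The acetyl carbonyl and the three-membered ring of the cyclopropyl group stay as drawn.

At the saddle point the reacting atoms form a ring of five atoms, and the acetyl carbonyl is s-trans to the reacting C4-N2 double bond. How high is the barrier to this saddle point?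

Each number in a solvent rests on single points at the gas-phase geometries, in electronic energy at B3LYP-D3(BJ)/def2-SVP, and is set against the gas phase; the barrier is counted from the complex of the two partners; up to 0.5 kcal/mol counts as about the same. For the closure of the ring through C4-C5 and N8-C9, the calculation finds a barrier of 24.7 kcal/mol in the gas phase. For acetonitrile, the conductor-like model raises the barrier by 0.4 kcal/mol; SMD leaves it unchanged to the tenth of a kcal/mol: both count as about the same as in the gas phase. For toluene, the conductor-like model raises the barrier by 0.2 kcal/mol; SMD lowers it by 0.1 kcal/mol: both count as about the same as in the gas phase. Between the two solvents in the conductor-like model the barrier differs by 0.2 kcal/mol, which counts as about the same. The charges are IAO charges. The labelled atoms are C4, N2 and N8 of the diazo unit and C5 and C9 of the alkene: at them C4-C5 and N8-C9 form, C4-N2 and C5-C9 each drop to a single bond, and N2-N8 is drawn double on both sides. At the transition state the labelled atoms bear 0.31 e less charge, signs aside, than at the reactant end of the path. In every 100 steps computed alike whose labelled atoms bear over 0.10 e less charge, signs aside, at the transition state, acetonitrile in the conductor-like model lowers the barrier in 31, raises it in 33 and leaves it about the same in 36: this step belongs to the 36 with about the same barrier; in SMD acetonitrile leaves this step's barrier about the same.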